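Student: How high is the barrier when these two molecules close a ring, and what does the transition state look like?

Let me start with what a forecaster thought on seeing only the drawn structures. The forecaster reasoned that the three-atom unit would add across the double bond in a single transition state, closing both new bonds there, though it expected them to differ in extent. The forecaster argued that the carbon end of the three-atom unit should be its more nucleophilic end. Its natural partner would then be the open methylene end of the alkene. The path asked about joins that carbon to the doubly substituted alkene carbon, and the forecaster thought that this pairing would run against the electronic preference and would cost extra energy. From that it expected a barrier above what this kind of reagent would show with simple alkenes, yet still within the range that a reactive reagent should give. For the geometry, the forecaster reasoned that the carbon-carbon contact should still be long at the saddle point. The contact of the nitrogen with the methylene end was expected to be further advanced, and so its length should be the shorter of the two. Weighing its barrier against a strong release of energy, the forecaster judged that the saddle point would be neither early nor late, and it guessed central.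

Now to the molecules themselves, read off as drawn. To fix the names, partner A is `[CH:6]#[N+:8][NH-:7]`, which bears C6, N7 and N8, and partner B is `[CH2:2]=[C:9](C)COC`, which bears C2 and C9. In the first of them C6 is a terminal carbon with one hydrogen, N8 sits in the middle with a formal positive charge, and N7 is the terminal nitrogen with one hydrogen and a formal negative charge. In the alkene, C2 is the methylene end, while C9 carries a methyl group and a methoxymethyl group. The whole change is `[CH:6]#[N+:8][NH-:7].COC[C:9](C)=[CH2:2]>>COC[C@@:9]1(C)[CH:6]=[N:8][NH:7][CH2:2]1`. C6-C9 forms and N7-C2 forms, so a ring closes, and C9 ends up with four carbon neighbours. In the drawing, C9-C2 drops to a single bond and C6-N8 drops from a triple to a double bond. The reacting atoms C6, N8, N7, C2 and C9 form a ring of five atoms at the transition state.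

With the atoms named, we can go through the questions one at a time, beginning with geometry. Take the carbon-carbon contact. The optimised saddle point has C6-C9 at 2.30 Å at the transition state. On this distance, the forecast of 2.45 Å for C6-C9 is 0.15 Å longer than the calculated value and counts as a hit. Next comes the contact between nitrogen and the methylene carbon, where the same structure shows N7-C2 at 2.40 Å. The forecast of 2.15 Å for N7-C2 is 0.25 Å shorter than the calculated value. The guess that N7-C2 would be the shorter of the two contacts does not hold. For scale, the finished ring has C6-C9 at 1.52 Å at the product end of the path and N7-C2 at 1.47 Å.

Distances tell only part of it, and bond orders tell how much bonding there is. A word on the measure: by bond order is meant the Wiberg bond order in the IAO basis, at B3LYP-D3(BJ)/def2-SVP. At the saddle point, the bond order of C6-C9 at the transition state, 0.25, and that of N7-C2, 0.24, are about the same. The bonds already present in the partners can be followed in the same way: the calculation finds C9-C2 with a bond order of 1.64 at the transition state, and within partner A C6-N8 with a bond order of 2.14 and N8-N7 with a bond order of 1.46. Counted as progress, on average the two forming bonds stand at 25% of their change in bond order. Regarding where the saddle point lies along the way, the blind forecast that the transition state would be central does not hold: this is an early transition state.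

That leaves your question about height. The convention comes before any energy: energies are given in enthalpy at ωB97M-V/def2-TZVP//B3LYP-D3(BJ)/def2-SVP in the gas phase, unless something else is named, and a barrier is counted from the complex of the two partners. Across the whole path, ring closure comes with a -58.6 kcal/mol reaction energy in enthalpy between the minima at the two ends of the path at ωB97M-V/def2-TZVP//B3LYP-D3(BJ)/def2-SVP in the gas phase. The climb to the saddle point is a barrier in enthalpy above the complex of the two partners at ωB97M-V/def2-TZVP//B3LYP-D3(BJ)/def2-SVP in the gas phase that comes to 13.1 kcal/mol. Set against that number, the blind forecast of 16.0 kcal/mol for the barrier in enthalpy above the complex of the two partners at ωB97M-V/def2-TZVP//B3LYP-D3(BJ)/def2-SVP in the gas phase lies 2.9 kcal/mol over the calculated value.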